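`COC(=O)[C@@:6]12C[C@@](C)(F)[C@@H:8]([CH:4]=[CH:3]1)[O:9][C:5]2=O`

The bonds that have to break are C6-C5 and C8-O9, in the reaction `COC(=O)[C@@:6]12C[C@@](C)(F)[C@@H:8]([CH:4]=[CH:3]1)[O:9][C:5]2=O>>COC(=O)[C:6]1=[CH:3][CH:4]=[CH:8][C@](C)(F)C1.O=[C:5]=[O:9]`. The step drawn here, read from left to right, is a retro-Diels-Alder loss of carbon dioxide from the bicyclic adduct of a 2-pyrone and an alkene.

The reactant `COC(=O)[C@@:6]12[CH:3]=[CH:4][C@@H:8]([O:9][C:5]1=O)[C@](C)(F)C2` is a lactone in which two bridgehead carbons are joined by three bridges of two atoms each, and each pair of bridges closes a six-membered ring. One bridgehead, C6, carries a methyl ester group and is bonded to C3, to C5 and to a methylene carbon. The other bridgehead, C8, carries one hydrogen and is bonded to C4, to O9 and to a carbon that bears a methyl group and a fluorine atom. That carbon and the methylene carbon, bonded to each other, form one bridge. C3 and C4, joined by a double bond, form the second. C5 and O9 form the third: C5 is a carbonyl carbon with an oxygen of its own, and O9 is the ring oxygen of the lactone.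

The first product `COC(=O)[C:6]1=[CH:3][CH:4]=[CH:8][C@](C)(F)C1` is a cyclohexadiene with a single six-membered ring. No pair of atoms that stands apart in the reactant is bonded in the products; what is new on the product side is double bonds. C6-C3 rises to a double bond, and C4-C8 rises to a double bond, while C3-C4 drops to a single bond. The methyl ester group now sits on a doubly bonded C6, and the hydrogen on a doubly bonded C8. In the second product, carbon dioxide `O=[C:5]=[O:9]`, O9-C5 rises to a double bond, and C5 is doubly bonded to both its oxygens.

The energies are electronic, in the gas phase; a reaction energy is the difference between the separate, relaxed molecules of the two sides; both levels are run on one set of geometries, from B3LYP-D3(BJ)/def2-SVP. The reaction energy of this step is -15.4 kcal/mol at B3LYP/def2-SVP, -8.8 kcal/mol at B3LYP-D3(BJ)/def2-SVP: a shift of +6.6 kcal/mol. For this class (384 counted steps), the shift has a median of +6.2 kcal/mol, eight of ten from +5.5 kcal/mol to +7.2 kcal/mol; this step is among those counted and lies inside that span. For a further step of this class, the reaction energy at B3LYP-D3(BJ)/def2-SVP is estimated as the one at B3LYP/def2-SVP plus 6.2 kcal/mol, usually to within 1.0 kcal/mol, that span's farthest reach from its median; that margin is on the change of level alone. On this step: -15.4 kcal/mol plus 6.2 kcal/mol gives -9.2 kcal/mol, where B3LYP-D3(BJ)/def2-SVP gives -8.8 kcal/mol, 0.4 kcal/mol away, inside the margin.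

How often such an estimate holds was counted on some computed cases of the class; for further cases it may hold less often.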